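`Cl[C:3]#[N+:5][N-:1]c1ccccc1.c1cc(C[C:9]#[CH:8])co1>>Cl[c:3]1[n:5][n:1](-c2ccccc2)[c:9](Cc2ccoc2)[cH:8]1`

`Cl[C:3]#[N+:5][N-:1]c1ccccc1.COCC[C:9]#[CH:8]>>COCC[c:9]1[n:1](-c2ccccc2)[n:5][c:3](Cl)[cH:8]1`

Read from left to right, both reactions drawn here are of one class: each is a 1,3-dipolar cycloaddition of a nitrile imine to an alkyne.

The nitrile imine stays the same in both reactions, and so does the alkyne end that meets it. The nitrile imine is a chain of three reacting atoms: C3 carries the chlorine, N5 stands in the middle, and N1 carries the phenyl ring. The positive charge is drawn on N5, the negative charge on N1, and C3-N5 is drawn as a triple bond. Its partner in each case is a terminal alkyne, with C8 as the end carbon holding a hydrogen and C9 as the inner carbon holding the side chain.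

Two new bonds form in each reaction, C3-C8 and N1-C9. No bond breaks, and every atom of both starting molecules ends up in the product. C3-N5 drops to a double bond, and C8-C9 drops to a double bond as well.

The one change lies in the side chain on C9. In the 3-furyl member, C9 carries a methylene that holds the 3-furyl group. In the methoxymethyl member, C9 carries a methylene that holds the methoxymethyl group, which makes this side chain an ether. Either way the changed group stands one methylene away from C9, an atom that gains a bond, and it is attached to no reacting atom.

Each product is a pyrazole, a five-membered ring of C3, N5, N1, C9 and C8, with chlorine on C3, phenyl on N1, a hydrogen on C8 and the side chain on C9.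

For either member a barrier is the height above the separated molecules; every barrier below is an electronic energy in the gas phase; a gap is called only where it is larger than 1.0 kcal/mol; the geometries come from B3LYP-D3(BJ)/def2-SVP for both levels. At M06-2X/def2-TZVP the calculation gives 5.0 kcal/mol for the 3-furyl member and 6.6 kcal/mol for the methoxymethyl member, a gap of 1.6 kcal/mol with the 3-furyl member as the lower. At ωB97M-V/def2-TZVP the barrier is 3.2 kcal/mol for the 3-furyl member and 5.2 kcal/mol for the methoxymethyl member; the gap is 2.0 kcal/mol, and the lower barrier is the 3-furyl member's. From M06-2X/def2-TZVP to ωB97M-V/def2-TZVP the 3-furyl member's barrier moves by -1.8 kcal/mol and the methoxymethyl member's by -1.4 kcal/mol; the gap, the methoxymethyl member's barrier less the 3-furyl member's, goes from +1.6 kcal/mol to +2.0 kcal/mol: a move of 0.4 kcal/mol. With 97 pairs of 120 reactions of this class counted, a single barrier moves by a median of 1.6 kcal/mol, the gap of a pair by a median of 0.2 kcal/mol, signs left aside; eight of ten gaps keep within 0.6 kcal/mol; where the gap is called at M06-2X/def2-TZVP, in 60 pairs, the order holds at ωB97M-V/def2-TZVP in 56, turns in none and is too close to call in 4; this pair is among those counted. As for a further pair of this class, the gap at M06-2X/def2-TZVP stands for the gap at ωB97M-V/def2-TZVP, give or take 0.6 kcal/mol in eight cases of ten; a barrier by itself moves by 1.6 kcal/mol in the median, at least twice as far as a gap (0.2 kcal/mol); how true either level is lies outside these numbers. Worked on this pair: a move of 0.4 kcal/mol, within the 0.6 kcal/mol that eight of ten keep; the 3-furyl member has the lower barrier at M06-2X/def2-TZVP and at ωB97M-V/def2-TZVP alike: the order holds.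

How often such an estimate holds was counted on some computed cases of the class; for further cases it may hold less often.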